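What has to be known first about `C[n:9]1[n:6][c:2](-c2cccc(Cl)c2)[o:4][c:7]1=O>>C[N-:9][N+:6]#[C:2]c1cccc(Cl)c1.O=[C:7]=[O:4]`? The forecaster thought at once of a ring that would split into two molecules.

As drawn, from left to right, this step is a loss of carbon dioxide from a 1,3,4-oxadiazol-2(3H)-one to a nitrile imine.

The drawing itself settles a few things. The five-membered ring holds C2, O4, C7, N9 and N6. The chlorophenyl group stands on C2, the methyl group stands on N9, and C7 carries the carbonyl oxygen. Two ring bonds break, C2-O4 and N9-C7. C7 and O4 leave as carbon dioxide, and N9, N6 and C2 stay joined in the open chain.

Which of the two breaking bonds should stretch the more? The forecaster reasoned backwards from the products. In the reverse direction N9 would be the nucleophilic end of the nitrile imine and would attack the electrophilic carbon of carbon dioxide, while the oxygen adding to C2 would be the weaker interaction. The forecaster concluded that C2-O4 should be the bond most stretched at the transition state. The forecaster argued that N9-C7 should keep some amide-like delocalization with the carbonyl, and that it should be only moderately elongated.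

Where on the path should the transition state lie, and what should it cost? The forecaster pictured a stable heterocycle torn apart into an unsaturated dipole and a small stable gas. Enthalpy should climb on that account, and entropy should offset some of the cost. The forecaster concluded that the transition state should lie on the late side with both bonds extended. It reasoned from the same tearing apart to its estimate of the barrier.

Each of these claims needs its own number, and the distances come first. The carbon-oxygen bond opens the path with C2-O4 measuring 1.36 Å at the reactant end of the path and arrives at C2-O4 measuring 2.47 Å at the transition state. The forecast of 2.10 Å for C2-O4 was 0.37 Å too short.

Next comes the nitrogen-carbon bond. The computed path takes it from N9-C7 measuring 1.38 Å at the reactant end of the path to N9-C7 measuring 1.67 Å at the transition state. The forecast of 1.80 Å for N9-C7 was 0.13 Å too long, which counts as a hit.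

Distances leave a question open: how much bonding remains across them? Bond orders are Wiberg bond orders in the IAO basis and charges are IAO charges, at B3LYP-D3(BJ)/def2-SVP. The bond order of N9-C7 at the transition state, 0.61, is larger than that of C2-O4, 0.12. And the ring bonds that stay? The same structure carries a C2-N6 bond order of 2.21 at the transition state, a C7-O4 bond order of 1.58 and an N6-N9 bond order of 1.27.

How far has each breaking bond travelled from where it began? C2-O4 stands at 89% of its change in bond order, while N9-C7 stands at 48% of its change in bond order. The two breaking bonds have made 68% of their change in bond order on average. The blind forecast that the transition state would be late holds: this is a late transition state.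

Is there any stop on the way, and which bond moves first? The path runs in one stage, and along the path C2-O4 changes before N9-C7.

What happens to the charges at the atoms of these bonds? The calculation assigns O4 with a charge of -0.31 e at the reactant end of the path and O4 with a charge of -0.53 e at the transition state. The carbon across that bond has C2 with a charge of 0.30 e at the reactant end of the path and C2 with a charge of 0.23 e at the transition state. At the other bond, the carbonyl carbon has C7 with a charge of 0.53 e at the reactant end of the path and C7 with a charge of 0.58 e at the transition state. Its nitrogen partner has N9 with a charge of -0.06 e at the reactant end of the path and N9 with a charge of -0.13 e at the transition state.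

That leaves the cost, and a cost means nothing until its terms are fixed. Barriers are counted from the reactant at its lowest located minimum; unless something else is named they are given in free energy (low modes after Grimme, 1 atm), in the gas phase, at ωB97M-V/def2-TZVP//B3LYP-D3(BJ)/def2-SVP. What separates the two sides of the drawing? The step carries a reaction energy in free energy (low modes after Grimme, 1 atm) between the separate, relaxed molecules of the two sides at ωB97M-V/def2-TZVP//B3LYP-D3(BJ)/def2-SVP in the gas phase that comes to 37.2 kcal/mol.

How much does a surrounding continuum matter to the height of the pass? Going from the gas phase to a conductor-like polarizable continuum model of acetonitrile at B3LYP-D3(BJ)/def2-SVP, in electronic energy, lowers the barrier, counted from the reactant at its lowest located minimum, by 3.6 kcal/mol. The other medium gives a second answer: going from the gas phase to a conductor-like polarizable continuum model of toluene at B3LYP-D3(BJ)/def2-SVP, in electronic energy, lowers the barrier, counted from the reactant at its lowest located minimum, by 1.8 kcal/mol.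

And how high is the pass itself, asked of several functionals in turn? The barrier in free energy (low modes after Grimme, 1 atm) above the reactant at its lowest located minimum in the gas phase, always with the saddle point and the minima on both sides as optimised at B3LYP-D3(BJ)/def2-SVP, comes to 51.2 kcal/mol at B3LYP-D3(BJ)/def2-SVP, 48.5 kcal/mol at B3LYP-D3(BJ)/def2-TZVP, 59.9 kcal/mol at M06-2X/6-31G(d), 56.0 kcal/mol at PBE0-D3(BJ)/def2-TZVP and 57.8 kcal/mol at ωB97M-V/def2-TZVP. The blind forecast of 38.0 kcal/mol for the barrier in free energy (low modes after Grimme, 1 atm) above the reactant at its lowest located minimum at ωB97M-V/def2-TZVP//B3LYP-D3(BJ)/def2-SVP in the gas phase was 19.8 kcal/mol too low.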